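How high is the barrier of this step, and what margin do I keep on a further step of the same sort?

Start from the drawing, `[H]/N=[C:4]1/[N:9]=[C:8](C)O[C:6]1=C>>C=[C:6]1O[C:8]1(C)[N:9]=[C:4]=N`: C4 bears an exocyclic imine nitrogen with its hydrogen, C6 bears an exocyclic methylene group and the ring oxygen, and C8 bears a methyl group and that same oxygen. This step is classed by the bonds that change in it: a carbon-carbon bond forms, a carbon-carbon bond breaks, a carbon-nitrogen single bond becomes a double bond and a carbon-nitrogen double bond becomes a single bond; the other members are steps that start from one molecule, taken from two public data sets and computed anew, that share this pattern. The sorting looks at the changing bonds and at which of them share an atom, at nothing beyond in the molecule; the members hold up to 10 non-hydrogen atoms.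

The reactant is a five-membered ring of C4, N9, C8, the oxygen and C6, with N9 double-bonded to C8 and singly bonded to C4. The C6-C4 bond breaks, which opens that ring, and the C8-C6 bond forms. C4-N9 rises to a double bond, and C8-N9 drops to a single bond. At the saddle point the reacting atoms C4, C6, C8 and N9 form a ring of four atoms. The product `C=[C:6]1O[C:8]1(C)[N:9]=[C:4]=N` holds a new three-membered ring of C6, C8 and the oxygen; C8 now bears the methyl group, the oxygen, C6 and N9, and C4 is the middle atom of a nitrogen-carbon-nitrogen chain with two double bonds, a carbodiimide.

In this class one molecule passes through the saddle point; its barriers here are measured from the minimum at the reactant end of the path, at B3LYP-D3(BJ)/def2-SVP, gas phase, on that level's own geometries and harmonic frequencies. Vibrations keep half a quantum each even at absolute zero: the zero-point energy; its change on the way to the saddle point goes into the barrier. -3.7 kcal/mol: that is the correction of this step, whose barrier is 92.4 kcal/mol in electronic energy and 88.7 kcal/mol with zero-point energy. 139 steps counted for the class: a median correction of -2.6 kcal/mol, four in five between -3.7 kcal/mol and -1.7 kcal/mol; this step's correction lies at the lower end of that range. For a further step of the class: its electronic barrier less 2.6 kcal/mol, margin 1.1 kcal/mol: enough in at least four of five counted steps. Here: 92.4 kcal/mol less 2.6 kcal/mol leaves 89.8 kcal/mol, against 88.7 kcal/mol computed: 1.1 kcal/mol apart, inside the margin.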